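How high is the barrier of this step, and which number do I quote when someone asks for it?

Let us begin with the step as drawn: `CC(=O)c1ccc(/[CH:3]=[CH:1]/[CH2:5][S:8][C:6]#[N:7])cc1>>CC(=O)c1ccc([C@@H:3]([CH:1]=[CH2:5])[N:7]=[C:6]=[S:8])cc1`. C3 carries the aryl ring, and that ring bears an acetyl group para to C3. C3 is double-bonded to C1, and C1 is joined to C5, a methylene end. C5 holds S8, and S8 holds the cyano group of C6 and N7. Between the two sides, N7-C3 forms and S8-C5 breaks. C1-C3 drops to a single bond and C5-C1 rises to a double bond, while C6-S8 rises to a double bond and C6-N7 drops from a triple to a double bond. The reacting atoms form a ring of six atoms at the transition state. The step drawn here, read from left to right, is a [3,3]-sigmatropic rearrangement of an allylic cyanate or thiocyanate to an isocyanate or isothiocyanate.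

What would one expect from these structures alone? The forecaster reasoned that the aryl ring would stabilise positive or radical character developing at C3. It reasoned that the acetyl group should counteract this only slightly from its remote position. For the energy of the whole step, the forecaster argued that the isothiocyanate unit should be more stable than the sulfur-bound cyano arrangement. It expected the new nitrogen-carbon single bond to be a gain over the weaker sulfur-carbon bond. The forecaster argued that the product would lose the conjugation of the alkene with the aryl ring. The forecaster concluded that these effects would partly cancel, and that the step should still run downhill.

To turn this into a number, we must first fix what the word barrier refers to. One saddle point can be quoted as several numbers, all of them correct, one for each choice of energy, zero, level and medium. The setting, unless another is named: electronic energy, ωB97M-V/def2-TZVP//B3LYP-D3(BJ)/def2-SVP, the gas phase, with a barrier measured from the reactant at its lowest located minimum.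

Now to the height of the saddle point itself. Keeping the structures of the saddle point and of the minima on both sides as B3LYP-D3(BJ)/def2-SVP gave them, the barrier in electronic energy above the reactant at its lowest located minimum in the gas phase is 18.4 kcal/mol at B3LYP-D3(BJ)/def2-SVP, 19.9 kcal/mol at B3LYP/6-31G(d), 25.7 kcal/mol at M06-2X/6-31G(d), 26.5 kcal/mol at M06-2X/def2-TZVP and 26.8 kcal/mol at ωB97M-V/def2-TZVP. The blind forecast of 25.0 kcal/mol for the barrier in electronic energy above the reactant at its lowest located minimum at ωB97M-V/def2-TZVP//B3LYP-D3(BJ)/def2-SVP in the gas phase lies 1.8 kcal/mol under the calculated value and counts as a hit.

The gaps between those values deserve a slow reading, one at a time. Going from B3LYP-D3(BJ)/def2-SVP to B3LYP/6-31G(d)//B3LYP-D3(BJ)/def2-SVP, in electronic energy in the gas phase, raises the barrier, counted from the reactant at its lowest located minimum, by 1.5 kcal/mol. Next, going from B3LYP-D3(BJ)/def2-SVP to M06-2X/6-31G(d)//B3LYP-D3(BJ)/def2-SVP, in electronic energy in the gas phase, raises the barrier, counted from the reactant at its lowest located minimum, by 7.3 kcal/mol. Last among these, going from B3LYP-D3(BJ)/def2-SVP to M06-2X/def2-TZVP//B3LYP-D3(BJ)/def2-SVP, in electronic energy in the gas phase, raises the barrier, counted from the reactant at its lowest located minimum, by 8.1 kcal/mol.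

You may also ask about the medium, and the calculation tries two solvents with two models each. Acetonitrile comes first. At B3LYP-D3(BJ)/def2-SVP, in electronic energy, a conductor-like polarizable continuum model of acetonitrile in place of the gas phase moves the barrier, counted from the reactant at its lowest located minimum, by 0.4 kcal/mol: the two values count as about the same. At B3LYP-D3(BJ)/def2-SVP, in electronic energy, the SMD (solvation model based on density) continuum model of acetonitrile in place of the gas phase moves the barrier, counted from the reactant at its lowest located minimum, by 0.5 kcal/mol: the two values count as about the same. Toluene comes next. At B3LYP-D3(BJ)/def2-SVP, in electronic energy, a conductor-like polarizable continuum model of toluene in place of the gas phase moves the barrier, counted from the reactant at its lowest located minimum, by 0.2 kcal/mol: the two values count as about the same. At B3LYP-D3(BJ)/def2-SVP, in electronic energy, the SMD (solvation model based on density) continuum model of toluene in place of the gas phase moves the barrier, counted from the reactant at its lowest located minimum, by 0.4 kcal/mol: the two values count as about the same.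

That leaves the question of where the step leads. The path ends with a 0.0 kcal/mol reaction energy at ωB97M-V/def2-TZVP//B3LYP-D3(BJ)/def2-SVP in the gas phase, in electronic energy, between the minima at the two ends of the path. This step carries a -0.7 kcal/mol reaction energy at ωB97M-V/def2-TZVP//B3LYP-D3(BJ)/def2-SVP in the gas phase, in electronic energy, between the reactant and the product, each at its lowest located minimum. The same path shows a -5.6 kcal/mol reaction energy at B3LYP-D3(BJ)/def2-SVP in the gas phase, in electronic energy, between the minima at the two ends of the path. The blind forecast of -5.0 kcal/mol for the reaction energy in electronic energy between the reactant and the product, each at its lowest located minimum at ωB97M-V/def2-TZVP//B3LYP-D3(BJ)/def2-SVP in the gas phase lies 4.3 kcal/mol under the calculated value.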